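The question is what changes, and at what cost, in `CC[C:2]([C-:4](C#N)[N+:9](c1ccccc1)=[CH2:8])=[O:1]>>CC[C:2]1=[C:4](C#N)[N:9](c2ccccc2)[CH2:8][O:1]1`. C4 carries the cyano group and a formal negative charge, and it links N9 to C2. N9 carries the phenyl group and a formal positive charge, and it is double-bonded to the methylene end, C8. C2 carries the ethyl group and is double-bonded to the carbonyl oxygen, O1. As drawn, from left to right, this step is a ring closure of an acyl azomethine ylide to a 4-oxazoline. C8-O1 is the new bond. The drawn product holds a five-membered ring. The drawing also fixes further changes: C2-O1 drops to a single bond, C4-C2 rises to a double bond, and N9-C8 drops to a single bond.

What is open can be put as questions. How long is the new bond at the transition state? How far has it come, and where do the neighbouring bonds stand at that point? Does charge shift at its two ends? For these answers, charges are IAO charges and bond orders are Wiberg bond orders in the IAO basis, at B3LYP-D3(BJ)/def2-SVP.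

The optimised saddle point has C8-O1 measuring 2.06 Å at the transition state, set beside C8-O1 measuring 1.44 Å at the product end of the path. C8-O1 has made 32% of its change in bond order at the transition state, with a C8-O1 bond order of 0.36. Elsewhere in the structure the calculation finds a C4-C2 bond order of 1.33, an N9-C8 bond order of 1.42 and a C2-O1 bond order of 1.47. As for the charges, the path starts with C8 with a charge of -0.20 e at the reactant end of the path and O1 with a charge of -0.47 e. The saddle point then has C8 with a charge of -0.03 e at the transition state and O1 with a charge of -0.44 e.

Where between reactant and product does this structure lie? The transition state is early, and along the path the bonds change in one stage.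

How high is the climb, and where does the step end? For the energies, unless something else is named, barriers are counted from the reactant at its lowest located minimum and given in electronic energy, in the gas phase, at ωB97M-V/def2-TZVP//B3LYP-D3(BJ)/def2-SVP. The calculation gives a barrier that comes to 5.1 kcal/mol above the reactant at its lowest located minimum, in electronic energy at ωB97M-V/def2-TZVP//B3LYP-D3(BJ)/def2-SVP in the gas phase. The step closes with a -12.5 kcal/mol reaction energy between the reactant and the product, each at its lowest located minimum, in electronic energy at ωB97M-V/def2-TZVP//B3LYP-D3(BJ)/def2-SVP in the gas phase.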